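`c1ccc([N+:1](=[CH2:8])[O-:7])cc1.c1coc(C[C:5]#[CH:2])n1`

Let us take this case together, and you start where any chemist starts, with the drawing. Take the nitrone: N1 carries a phenyl ring, a formal positive charge and the oxygen O7, which holds a formal negative charge. N1 also has a double bond to C8, a plain methylene end with two hydrogens. Now take the alkyne, which is terminal: C2 holds one hydrogen, and C5 holds a methylene group that links the triple bond to an oxazole ring. What sits next to C5, then? That methylene and its ring. What sits next to C2? One hydrogen.

Here is the step as drawn: `c1ccc([N+:1](=[CH2:8])[O-:7])cc1.c1coc(C[C:5]#[CH:2])n1>>c1ccc([N:1]2[CH2:8][C:5](Cc3ncco3)=[CH:2][O:7]2)cc1`

The step drawn here, read from left to right, is a 1,3-dipolar cycloaddition of a nitrone to an alkyne.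

Now compare the two sides, atom by atom. On the right, C8 is bonded to C5 and O7 is bonded to C2, so two bonds form, C8-C5 and O7-C2, and a ring of five atoms closes: N1, C8, C5, C2 and O7. C8-N1 drops to a single bond. C5-C2, a triple bond on the left, is drawn double on the right. The phenyl ring stays on N1, and the methylene with its oxazole ring stays on C5. Three things stay open for you: where the top of the path lies, how high it stands, and how far the new bonds have come there.

Before you walk the path, two conventions. For the energies, unless the sentence names something else, read every energy as electronic energy at B3LYP-D3(BJ)/def2-SVP in the gas phase and every barrier as measured from the complex of the two partners. For the bonds, the charges are IAO charges and the bond orders are of Wiberg's kind, in the IAO basis.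

Now start at the reactant end and keep your eye on C8 and C5, and on O7 and C2. Where does the transition state lie? The transition state is reached at 37% of the stretch of the path in which the bonds change. Go to that spot and read the distances C8-C5 and O7-C2. At 37% of the stretch of the path in which the bonds change, the electronic energy at B3LYP-D3(BJ)/def2-SVP in the gas phase is 13.4 kcal/mol above the complex of the two partners, with C8-C5 at 2.18 Å (bond order 0.34), O7-C2 at 2.16 Å (0.30). How high is the barrier, then? The computed path has a barrier of 13.4 kcal/mol in electronic energy above the complex of the two partners at B3LYP-D3(BJ)/def2-SVP in the gas phase. Beside it stands a barrier of 16.9 kcal/mol in electronic energy above the complex of the two partners at ωB97M-V/def2-TZVP//B3LYP-D3(BJ)/def2-SVP in the gas phase.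

How far have the two forming bonds come at that transition state? Early or late is judged here by the bond orders: on average the two forming bonds have come 30% of their way at the transition state (early under 40%, late over 60%), which makes it early; the place on the way, in per cent of the stretch, is a second measure. For the whole stretch, along the path the bonds change in one stage.

Go on along the path and look again at the same two bonds, C8-C5 and O7-C2. At 97% of the stretch of the path in which the bonds change, the electronic energy at B3LYP-D3(BJ)/def2-SVP in the gas phase is 36.4 kcal/mol below the complex of the two partners, with C8-C5 at 1.54 Å (bond order 0.96), O7-C2 at 1.47 Å (0.98). At 97% of that stretch the path is not yet at its end: the energy there lies 8.8 kcal/mol above the minimum at the product end of the path. The whole step has a -45.2 kcal/mol reaction energy in electronic energy between the minima at the two ends of the path at B3LYP-D3(BJ)/def2-SVP in the gas phase.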